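Let us start with what the forecaster has in front of it, and what is hidden. It sees the two drawn molecules, the product, the list of bonds that change, and the question; it sees no number from the calculation. On the board, partner A is `[CH2:3]=[CH:4]/[CH:8]=[CH:1]/OC`, which bears C1, C3, C4 and C8, and partner B is `C/[CH:9]=[CH:5]/[N+](=O)[O-]`, which bears C5 and C9. Partner A carries a methoxy group on C1 and ends in a plain methylene at C3. Partner B carries a nitro group on C5 and a methyl group on C9. In the product, `CO[C@H:1]1[CH:8]=[CH:4][CH2:3][C@H:5]([N+](=O)[O-])[C@H:9]1C`, C3-C5 forms and C1-C9 forms, so a six-membered ring closes. C4-C8 rises to a double bond, while C3-C4 drops to a single bond, and the same goes for C8-C1 and for C5-C9.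

Now the reasoning from the structures alone. The forecaster reasoned that the methoxy group should push electrons into one partner and that the nitro group should pull them out of the other. It expected a barrier of the ordinary thermal kind for such a pairing. The forecaster judged the way the ends are joined to be the poorer electronic match, since it thought the best pairing would join C3 to C9. It expected this mismatch to weaken the charge transfer and to add to the barrier. It also expected a cost in free energy for bringing two molecules together. For the geometry, the forecaster argued that C1 and C9 both bear a substituent and that this contact should stay the longer one. It expected C3-C5 to be the shorter of the two contacts. With both contacts still long, the forecaster pictured a transition state that would be central.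

We turn to the calculation, and begin with the geometry. The saddle point is exo, its reacting atoms make a ring of six, and it carries a single imaginary frequency of 475i cm-1. For the contact at the methylene end, the optimised structure has a C3-C5 distance of 2.27 Å at the transition state; the forecast of 2.18 Å for C3-C5 came out 0.09 Å too short, which counts as a hit. At the other end of the ring we find a C1-C9 distance of 2.18 Å. The forecast of 2.38 Å for C1-C9 came out 0.20 Å too long. Set side by side, C3-C5 at the transition state, 2.27 Å, is longer than C1-C9, 2.18 Å. The forecast that C3-C5 would be the shorter of the two contacts does not hold.

How far along are the bonds at that point? A word on terms: by bond order is meant the Wiberg bond order in the IAO basis, by charge the IAO charge, at B3LYP-D3(BJ)/def2-SVP. On that scale, C3-C5 has covered 33% of the way to its product bond order at the transition state, and C1-C9 has covered 38% of the way to its product bond order. Over the pair, the two forming bonds have made 35% of their change in bond order on average. As for where the saddle point lies on the path, the blind forecast that the transition state would be central does not hold: the transition state is early. We also note that the path has a single stage.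

What passes between the two molecules? In the frontier orbitals, the gap from the HOMO of partner A to the LUMO of partner B at B3LYP-D3(BJ)/def2-SVP, 3.2 eV, is smaller than the gap from the HOMO of partner B to the LUMO of partner A at B3LYP-D3(BJ)/def2-SVP, 7.4 eV. In the charges, partner A has given up 0.15 e of charge at the transition state.

Only now do we need energies, and the convention comes with them: the level is ωB97M-V/def2-TZVP//B3LYP-D3(BJ)/def2-SVP in the gas phase and the energies are given in free energy (low modes after Grimme, 1 atm), unless something else is named; a barrier is counted from the separated molecules. We look at the electronic side, where the climb can be taken apart: the 21.5 kcal/mol of electronic energy to distort partner A, the 13.0 kcal/mol of electronic energy to distort partner B and the electronic interaction energy of -23.5 kcal/mol between them add up to the barrier of 11.0 kcal/mol in electronic energy above the separated molecules at B3LYP-D3(BJ)/def2-SVP in the gas phase.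

What remains is the free energy of the two sides and of the climb. Across the whole step the computed result is a -24.5 kcal/mol reaction energy in free energy (low modes after Grimme, 1 atm) between the separate, relaxed molecules of the two sides at ωB97M-V/def2-TZVP//B3LYP-D3(BJ)/def2-SVP in the gas phase. For the climb itself we arrive at a 33.5 kcal/mol barrier in free energy (low modes after Grimme, 1 atm) above the separated molecules at ωB97M-V/def2-TZVP//B3LYP-D3(BJ)/def2-SVP in the gas phase. The blind forecast of 31.0 kcal/mol for the barrier in free energy (low modes after Grimme, 1 atm) above the separated molecules at ωB97M-V/def2-TZVP//B3LYP-D3(BJ)/def2-SVP in the gas phase came out 2.5 kcal/mol too low.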